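Let us start with what the forecaster could see, and what was hidden. Visible were the two drawn structures, `C#[C:4][C:3](N)(C(=C)N)[C-:2]=[NH2+:6]` going to `C#[C:4]/[C:2]([NH2:6])=[C:3](\N)C(=C)N`, the list of bonds that change, and the question asked. Hidden was every number of the calculation.

We read the drawing together. C2 carries a formal negative charge and is doubly bonded to N6, which carries the formal positive charge. Next to it sits C3, a carbon with four substituents: C2, an amino group, an amino-substituted vinyl group, and the alkynyl carbon C4. In the step, the alkynyl group moves over by one position. C2-C4 forms. C3-C4 breaks. C2-C3 rises to a double bond, and C2-N6 drops to a single bond. The three carbons C2, C3 and C4 make up a ring of three atoms at the transition state.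

Now the forecast. The forecaster pictured C2 as a carbene centre whose empty orbital would be partly filled by the lone pair of N6. It reasoned that an alkynyl group should migrate readily to such a centre, since its triple bond could interact with the accepting orbital. The forecaster thought that two things would work against this: the nitrogen on C2 should damp the appetite of the accepting orbital, and C3 would be reluctant to let go until its own amino group could support the developing deficiency. The forecaster expected a strong release of energy toward the product, and it reasoned that this drive should outweigh the damping effects in setting the barrier. For the geometry, it expected C4 to bridge roughly midway, with both partial bonds stretched and the new bond the longer of the two. The forecaster argued that the energy release would pull the saddle point toward the reactant side, while the build-up of deficiency at C3 should push it back, so that it guessed a central transition state.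

We turn to the calculation, geometry to begin with. The saddle point shows lengths of 1.61 Å for C2-C4 and 1.61 Å for C3-C4 at the transition state, and it carries a single imaginary frequency of 455i cm-1. For reference, the migrating bond starts from a C3-C4 distance of 1.47 Å at the reactant end of the path. For what comes next, the bond orders are of Wiberg's kind, in the IAO basis and the charges are IAO charges, at B3LYP-D3(BJ)/def2-SVP. The calculation gives a bond order of 0.70 for C2-C4 at the transition state and a bond order of 0.69 for C3-C4. On the average progress, the two forming and breaking bonds have made 47% of their change in bond order on average.

Then the energies, and a convention for them: what follows is electronic energy at M06-2X/def2-TZVP on geometries from B3LYP-D3(BJ)/def2-SVP in the gas phase wherever nothing else is named, with each barrier counted from the minimum at the reactant end of the path. The calculation gives a 32.1 kcal/mol barrier in electronic energy above the minimum at the reactant end of the path at M06-2X/def2-TZVP//B3LYP-D3(BJ)/def2-SVP in the gas phase. The step ends with a reaction energy of -41.4 kcal/mol in electronic energy between the minima at the two ends of the path at M06-2X/def2-TZVP//B3LYP-D3(BJ)/def2-SVP in the gas phase.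

Now we go item by item. On the new bond: the blind forecast of 1.95 Å for C2-C4 at the transition state came out 0.34 Å too long. On the bond that is given up: the forecast of 1.85 Å for C3-C4 came out 0.24 Å too long. On the position of the saddle point: the blind forecast that the transition state would be central holds: the transition state is central. On the height of the climb: the blind forecast of 14.0 kcal/mol for the barrier in electronic energy above the minimum at the reactant end of the path at M06-2X/def2-TZVP//B3LYP-D3(BJ)/def2-SVP in the gas phase came out 18.1 kcal/mol too low.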